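How high is the barrier of this step, and from where should I count it?

Good question, so let us take it slowly and start with what is drawn: `[CH:3]#[N+:1][NH-:9].C[C:2]#[C:4]c1ccoc1>>C[c:2]1[nH:9][n:1][cH:3][c:4]1-c1ccoc1`. In `[CH:3]#[N+:1][NH-:9]`, C3 carries one hydrogen and is triply bonded to N1, which bears the positive formal charge. N9, at the other end, carries one hydrogen and the negative formal charge. In `C[C:2]#[C:4]c1ccoc1`, C2 bears a methyl group and C4 bears a furyl group. Two bonds form: C3-C4 and N9-C2. The product holds a five-membered ring with two adjacent nitrogens.

As drawn, from left to right, this step is a 1,3-dipolar cycloaddition of a nitrile imine to an alkyne.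

Before we look at any number, consider how a forecaster approached it. A forecaster reasoned that this dipole would be very reactive and would have a small energy gap to a conjugated alkyne. It reasoned that two substituted alkyne ends would slow the step slightly because the linear triple bond would have to distort. The furyl conjugation should lower the barrier further. The forecaster also expected a strongly downhill step because two new sigma bonds and an aromatic ring would form from a high-energy dipole.

Now we need a convention for the energies: here the level is ωB97M-V/def2-TZVP//B3LYP-D3(BJ)/def2-SVP in the gas phase, energies are told in electronic energy and a barrier is measured from the separated molecules, save where something else is named. The calculation gives an 11.6 kcal/mol barrier at ωB97M-V/def2-TZVP//B3LYP-D3(BJ)/def2-SVP in the gas phase, in electronic energy, above the separated molecules. On that height, the blind forecast of 12.0 kcal/mol for the barrier in electronic energy above the separated molecules at ωB97M-V/def2-TZVP//B3LYP-D3(BJ)/def2-SVP in the gas phase lies 0.4 kcal/mol over the calculated value and counts as a hit.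

Next, change the zero. The same saddle point carries a 15.9 kcal/mol barrier at ωB97M-V/def2-TZVP//B3LYP-D3(BJ)/def2-SVP in the gas phase, in electronic energy, above the complex of the two partners. The geometries come from a second method, and the two zeros can be compared there too. Counted from the complex of the two partners the barrier in electronic energy at B3LYP-D3(BJ)/def2-SVP in the gas phase is 6.2 kcal/mol higher than counted from the separated molecules. The depth of the complex is no sharp number here: in a double-zeta basis close partners borrow each other's basis functions, and that lowers both the complex and the transition state by a few kcal/mol against the separated molecules.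

Now keep the geometries fixed and change only the method. On the geometries optimised at B3LYP-D3(BJ)/def2-SVP, the saddle point's and those of the minima on both sides, the barrier in electronic energy above the separated molecules in the gas phase comes to 9.0 kcal/mol at B3LYP-D3(BJ)/def2-SVP, 11.2 kcal/mol at M06-2X/6-311+G(d,p), 11.6 kcal/mol at ωB97X-D/def2-SVP and 11.6 kcal/mol at ωB97M-V/def2-TZVP. For one comparison, going from B3LYP-D3(BJ)/def2-SVP to M06-2X/6-311+G(d,p)//B3LYP-D3(BJ)/def2-SVP, in electronic energy in the gas phase, raises the barrier, counted from the separated molecules, by 2.2 kcal/mol. In the same way, going from B3LYP-D3(BJ)/def2-SVP to ωB97X-D/def2-SVP//B3LYP-D3(BJ)/def2-SVP, in electronic energy in the gas phase, raises the barrier, counted from the separated molecules, by 2.6 kcal/mol.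

Finally, let us see where the step leads. The path delivers a -104.5 kcal/mol reaction energy at ωB97M-V/def2-TZVP//B3LYP-D3(BJ)/def2-SVP in the gas phase, in electronic energy, between the minima at the two ends of the path. The optimising method gives a -100.7 kcal/mol reaction energy at B3LYP-D3(BJ)/def2-SVP in the gas phase, in electronic energy, between the minima at the two ends of the path. The overall balance comes to a -108.8 kcal/mol reaction energy at ωB97M-V/def2-TZVP//B3LYP-D3(BJ)/def2-SVP in the gas phase, in electronic energy, between the separate, relaxed molecules of the two sides. The blind forecast of -82.0 kcal/mol for the reaction energy in electronic energy between the separate, relaxed molecules of the two sides at ωB97M-V/def2-TZVP//B3LYP-D3(BJ)/def2-SVP in the gas phase lies 26.8 kcal/mol over the calculated value.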